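I read a result like this the way I read a scheme in a notebook, starting with the drawing and what hangs on each reacting atom. The reaction as drawn is `COc1cccc([C:7]#[N+:4][O-:6])c1.CO[C:1]#[CH:8]>>COc1cccc(-[c:7]2[n:4][o:6][c:1](OC)[cH:8]2)c1`. On the left stands `COc1cccc([C:7]#[N+:4][O-:6])c1`. Its C7 carries a benzene ring, and that ring has a methoxy group meta to C7. C7 is triply bonded to N4, and N4 carries O6, with a formal plus charge on N4 and a formal minus charge on O6. The partner is `CO[C:1]#[CH:8]`, a small molecule with a triple bond between C1 and C8. A methoxy group sits on C1 through its oxygen, and C8 has a hydrogen and nothing else. As drawn, from left to right, this step is a 1,3-dipolar cycloaddition of a nitrile oxide to an alkyne.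

Now compare the two sides. The new bonds are C7-C8 and O6-C1: C8 joins the carbon that holds the benzene ring, and C1, with its methoxy group, joins the oxygen. Both C7-N4 and C8-C1 are drawn triple on the left and belong to a ring on the right. That ring has five atoms, with nitrogen and oxygen next to each other.

The level is B3LYP-D3(BJ)/def2-SVP in the gas phase, the energies are given in electronic energy and a barrier is counted from the complex of the two partners, unless something else is named. Also, by bond order is meant the Wiberg bond order in the IAO basis.

I follow the gap between C7 and C8 and the gap between O6 and C1 along the path. 2% of the way along the stretch of the path in which the bonds change, the electronic energy at B3LYP-D3(BJ)/def2-SVP in the gas phase lies 11.8 kcal/mol above the complex of the two partners; C7-C8 measures 2.42 Å (bond order 0.09), O6-C1 measures 2.80 Å (0.05).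

Where does the transition state lie? The transition state comes at 17% of the stretch of the path in which the bonds change. How high does it stand? The calculation gives a 14.9 kcal/mol barrier in electronic energy above the complex of the two partners at B3LYP-D3(BJ)/def2-SVP in the gas phase. Beside that stands an 18.4 kcal/mol barrier in electronic energy above the complex of the two partners at ωB97M-V/def2-TZVP//B3LYP-D3(BJ)/def2-SVP in the gas phase. Is this transition state early or late? Early or late is judged here by the bond orders: on average the two forming bonds have come 17% of their way at the transition state (early under 40%, late over 60%), which makes it early; the place on the way, in per cent of the stretch, is a second measure.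

The path has a single stage. Do C7-C8 and O6-C1 change in step, or one after the other? Along the path O6-C1 lags behind C7-C8. Where does each of the two reach its halfway mark? C7-C8 is half changed at 34% of the stretch of the path in which the bonds change, and O6-C1 is half changed at 64% of that stretch.

Now C7 and C8 once again, and O6 and C1. 73% of the way along the stretch of the path in which the bonds change, the electronic energy at B3LYP-D3(BJ)/def2-SVP in the gas phase lies 38.2 kcal/mol below the complex of the two partners; C7-C8 measures 1.50 Å (bond order 1.08), O6-C1 measures 1.90 Å (0.68). The path goes on beyond the point at 73% of that stretch: the energy there is still 45.8 kcal/mol above the minimum at the product end of the path. The step has a reaction energy that comes to -84.0 kcal/mol in electronic energy between the minima at the two ends of the path at B3LYP-D3(BJ)/def2-SVP in the gas phase.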